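`FC(c1cc([N+]([O-])=O)c2c(c1)c(=O)cc(s2)N1CCN([CH2:8][C@@H:7]2[CH2:5][CH2:1][C@@H:6]([CH2:2][CH2:4]2)[NH:3]S(=O)(=O)C)CC1)(F)F`

A: The ring C6-C1-C5-C7-C4-C2 is the part that moves in this molecule: `FC(c1cc([N+]([O-])=O)c2c(c1)c(=O)cc(s2)N1CCN([CH2:8][C@@H:7]2[CH2:5][CH2:1][C@@H:6]([CH2:2][CH2:4]2)[NH:3]S(=O)(=O)C)CC1)(F)F`

B: What happens here is a cyclohexane ring moving out of its chair.

A: No bond forms or breaks along the way, and C1, C5, C4 and C2 are plain methylene carbons. N3 on C6 carries a methanesulfonyl group, while C8 on C7 leads to a piperazine, whose far nitrogen holds a fused ring system containing sulfur and bearing trifluoromethyl and nitro groups. In the chair, N3 on C6 is axial and C8 on C7 is equatorial.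

B: The energies and structures are those of OrbMol v2, which is a neural network potential. Before any of that output existed, the forecaster had just the drawing and the motion.

A: The forecaster began from plain cyclohexane and read the ring as the cis arrangement, with its substituents across from each other at C6 and C7. It judged axial N3 a modest burden at the start, brushing the axial hydrogens of the ring, though nitrogen is small and the sulfonyl group can rotate outward. Leaving the chair relieved that contact, and it reasoned that the end point would gain more than the barrier, as the crossing kept much of its eclipsing torsional strain. In a twist-boat both substituents could take roomy, equatorial-like positions, while the piperazine arm and the electron-poor fused rings stayed spectators. It also allowed a gas-phase bonus, with the hydrogen on N3 reaching the piperazine nitrogen attached to C8, without counting on it fully. It therefore settled on a barrier slightly under the parent value and a twist-boat somewhat below the parent's.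

B: Which shapes did the calculation find?

A: From the chair the ring passes to a boat-like form. The total pucker of the ring moves from 0.55 Å through 0.57 Å at the transition state to 0.69 Å.

B: And the barrier?

A: The zero is the starting minimum, in gas-phase electronic energy. The path crosses a saddle point 4.9 kcal/mol above the start. The path started from a single initial conformer.

B: On the barrier the forecaster offered 9.8 kcal/mol, which is 4.9 kcal/mol too high. And the end point?

A: The step ends 1.9 kcal/mol above its start. That leaves 3.0 kcal/mol for the reverse step.

B: For the end minus the start the forecast came to 4.5 kcal/mol, 2.6 kcal/mol too high.

A: The potential approximates ωB97M-V in def2-TZVPD.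

B: A chair with an axial group need not be the lower of the ring's two chairs.

A: The inverted chair lies beyond this step and was left out.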